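Each molecule carries one halogen, and each halogen shares its carbon with a hydrogen. In chloroketene, `O=[C:4]=[CH:6]Cl`, the chlorine and the hydrogen sit directly on C6, a reacting atom. C6 is doubly bonded to C4, and C4 is doubly bonded to an oxygen that carries no label. In bromoketene, `BrC=[C:3]=[O:7]`, the bromine and the hydrogen sit on an unlabelled terminal carbon. That carbon is doubly bonded to C3, and C3 is doubly bonded to O7. The bromine therefore stands one atom away from the reacting atoms, on the neighbour of C3. Both C4 and C3 stand between two double bonds, and neither bears a halogen or a hydrogen.

The reaction joins the two molecules across one double bond of each. C6-C3 forms, linking the chlorine-bearing carbon to the carbon of bromoketene that holds O7. C4-O7 forms, linking the other carbon of chloroketene to that oxygen. In the same step, C6-C4 drops to a single bond, and C3-O7 drops to a single bond. The double bond between C4 and its unlabelled oxygen stays as drawn, as does the double bond between C3 and the bromine-bearing carbon.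

The product is `O=[C:4]1[O:7]/[C:3](=C\Br)[C@H:6]1Cl`. Its ring has four atoms. Going round the ring, one meets C4, C6, C3 and O7, and O7 closes back onto C4. C4 keeps its oxygen as an exocyclic carbonyl group, and with O7 it makes up a cyclic ester. The chlorine and the hydrogen stay on C6, now a ring carbon and a stereocentre, drawn with a defined configuration. The bromine and its hydrogen stay on the exocyclic carbon, which is doubly bonded to C3 with a defined geometry.

For this reaction's class there is a card, counted over 47 reactions that we computed ourselves; as drawn, each is a [2+2] cycloaddition of two ketenes to a 4-alkylidene beta-lactone (the diketene type), and each has a path that joins its two ends; all of them pair two ketenes with at most one group each, and have a halogen as their varied group. A barrier counts from the separated molecules; all energies are electronic, at ωB97M-V/def2-TZVP//B3LYP-D3(BJ)/def2-SVP in the gas phase. Eight of ten barriers of the card lie between 9.3 kcal/mol and 18.6 kcal/mol; the median is 13.7 kcal/mol. Tried on its own members, each left out in turn, the median of the others misses the calculated barrier by 2.9 kcal/mol on the mean; 40% of these estimates lie within two kcal/mol. This reaction's own estimate, made without it, is 13.6 kcal/mol. Calculated, the barrier is 13.9 kcal/mol. Against the card's middle eight tenths this barrier lies inside the span. At 0.3 kcal/mol too low, the estimate's miss is smaller than the card's mean error of 2.9 kcal/mol. At the saddle point, C6-C3 measures 1.64 Å to 1.92 Å in eight of ten of the card's reactions, 1.78 Å by the card's estimate and 1.79 Å in the calculation; C4-O7 measures 2.35 Å to 2.60 Å in eight of ten of the card's reactions, 2.44 Å by the card's estimate and 2.54 Å in the calculation. As judged by how far its bonds have changed, the saddle point is early.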